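`COC(=O)C[N:7]=[N+:5]=[N-:1].CO[C:3](C)=[CH2:9]>>COC(=O)C[N:7]1[N:5]=[N:1][CH2:9][C@@:3]1(C)OC`

`COC(=O)C[N:7]=[N+:5]=[N-:1].C[C:3](C)=[CH2:9]>>COC(=O)C[N:7]1[N:5]=[N:1][CH2:9][C:3]1(C)C`

Each of the two reactions drawn here, read from left to right, is a 1,3-dipolar cycloaddition of an azide to an alkene.

Common to the methoxy member and the methyl member is the azide, methyl azidoacetate: a chain of three nitrogen atoms, N7, N5 and N1, with N7 joined to a methylene carbon that carries the methyl ester group. Also common to both is the skeleton of the alkene: a terminal methylene carbon, C9, doubly bonded to C3, with one methyl group on C3. In each reaction two new bonds form, N7-C3 and N1-C9, and these close the ends of the azide chain onto the two alkene carbons. C3-C9 drops to a single bond, and N7-N5 drops to a single bond. No bond breaks outright in the drawing. The one group that is changed is the remaining substituent on C3: a methoxy group, attached through its oxygen, in the methoxy member, and a second methyl group in the methyl member. This group sits directly on an atom that takes on a new bond. Each product is a five-membered ring of three adjacent nitrogen atoms and two adjacent carbon atoms, with the ester-bearing methylene on N7. In the methoxy member's product C3 is a drawn stereocentre bearing methyl and methoxy groups; in the methyl member's product C3 bears two methyl groups.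

Both kinds of energy are computed on one set of geometries, optimised at B3LYP-D3(BJ)/def2-SVP, with the harmonic frequencies from there; all barriers here come from one level, B3LYP-D3(BJ)/def2-SVP, in the gas phase; gaps of 1.0 kcal/mol or less are left uncalled; for either member a barrier is the height above the separated molecules; zero-point-corrected means that the zero-point energy of the harmonic vibrations is added to the electronic energy.

The methoxy member comes to a barrier of 11.9 kcal/mol in electronic energy, the methyl member to one of 13.4 kcal/mol: the methoxy member has the lower barrier, by 1.5 kcal/mol.

In the zero-point-corrected energy one finds a barrier of 12.7 kcal/mol for the methoxy member and of 14.5 kcal/mol for the methyl member; the methoxy member's is the lower by 1.8 kcal/mol.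

From electronic energy to the zero-point-corrected energy the methoxy member's barrier moves by +0.8 kcal/mol and the methyl member's by +1.1 kcal/mol; the gap, the methyl member's barrier less the methoxy member's, goes from +1.5 kcal/mol to +1.8 kcal/mol: a move of 0.3 kcal/mol.

Across 837 counted pairs of 758 reactions in this class, 1.2 kcal/mol is the median size of a barrier's move and 0.1 kcal/mol that of a gap's; eight of ten gaps move by 0.2 kcal/mol or less; of the 487 pairs whose gap is called in electronic energy, the order in the zero-point-corrected energy is the same in 466, the reverse in none and too close to call in 21; the class's count takes in this pair too.

Turning to a further pair of the class, the gap in electronic energy stands for the gap in the zero-point-corrected energy, give or take 0.2 kcal/mol in eight cases of ten; a single barrier is another matter: its median move, 1.2 kcal/mol, is at least twice the gap's, 0.1 kcal/mol; how true the harmonic treatment is lies outside these numbers.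

With 0.3 kcal/mol, the move of this pair's gap lies beyond the allowance of 0.2 kcal/mol; the order of the two holds, with the methoxy member the lower in electronic energy as in the zero-point-corrected energy.

How often such an estimate holds was counted on some computed cases of the class; for further cases it may hold less often.

Outside that comparison, on the same geometries, the more reliable ωB97M-V/def2-TZVP gives electronic barriers of 19.4 kcal/mol for the methoxy member and 20.2 kcal/mol for the methyl member.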